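The groups on the reacting atoms can be read straight from the drawing: `CC(=O)[N-:5]/[N+:9](C)=[N:7]/C.C[C:4]#[C:2]Br>>CC(=O)[N:5]1[N:9](C)[N:7](C)[C:2](Br)=[C:4]1C`. N5 carries the acetyl group and the formal negative charge. N9, next to it, has a methyl group and the formal positive charge, and it is doubly bonded to N7, which bears a methyl group of its own. In the alkyne, C2 bears the bromine and C4 a methyl group. As drawn, from left to right, this step is a 1,3-dipolar cycloaddition of an azimine to an alkyne. N7-C2 and N5-C4 are the two new bonds, and N7-N9 drops to a single bond. C2-C4 is drawn as a triple bond in the alkyne and as a double bond in the product, whose ring has five members.

How high is the saddle point on the way to that ring? From which starting point is its height counted, and how far does the number move with that choice? What happens to it when the same geometries are taken to other levels, and when a continuum surrounds the molecules?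

A convention comes before any answer: energies are given in electronic energy at ωB97M-V/def2-TZVP//B3LYP-D3(BJ)/def2-SVP in the gas phase, unless something else is named, and a barrier is counted from the separated molecules. On that footing the calculation arrives at a 10.8 kcal/mol barrier in electronic energy above the separated molecules at ωB97M-V/def2-TZVP//B3LYP-D3(BJ)/def2-SVP in the gas phase.

The separated molecules are one possible origin. The two partners also meet in a minimum, and that minimum is a starting point of its own. Taken from there, the same saddle point carries a 17.7 kcal/mol barrier in electronic energy above the complex of the two partners at ωB97M-V/def2-TZVP//B3LYP-D3(BJ)/def2-SVP in the gas phase.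

The gap between these two origins can also be stated for the level at which the geometries were optimised. There, counted from the complex of the two partners the barrier in electronic energy at B3LYP-D3(BJ)/def2-SVP in the gas phase is 10.2 kcal/mol higher than counted from the separated molecules. Keep basis-set superposition in mind: with a double-zeta basis, partners that sit close use each other's basis functions, so the complex and the saddle point both come out a few kcal/mol too low relative to the separated molecules. The next question concerns the level of theory, with the structures held as they are.

Across the four levels on hand, the barrier in electronic energy above the separated molecules in the gas phase, always with the saddle point and the minima on both sides as optimised at B3LYP-D3(BJ)/def2-SVP, comes to 4.6 kcal/mol at B3LYP-D3(BJ)/def2-SVP, 9.9 kcal/mol at B3LYP-D3(BJ)/def2-TZVP, 8.4 kcal/mol at ωB97X-D/def2-SVP and 10.8 kcal/mol at ωB97M-V/def2-TZVP. Two of these comparisons can be taken one at a time. One concerns the basis set: going from B3LYP-D3(BJ)/def2-SVP to B3LYP-D3(BJ)/def2-TZVP//B3LYP-D3(BJ)/def2-SVP, in electronic energy in the gas phase, raises the barrier, counted from the separated molecules, by 5.3 kcal/mol. The other concerns the functional: going from B3LYP-D3(BJ)/def2-SVP to ωB97X-D/def2-SVP//B3LYP-D3(BJ)/def2-SVP, in electronic energy in the gas phase, raises the barrier, counted from the separated molecules, by 3.8 kcal/mol.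

The surrounding medium comes last, with three continuum treatments in all. Going from the gas phase to a conductor-like polarizable continuum model of acetonitrile at B3LYP-D3(BJ)/def2-SVP, in electronic energy, raises the barrier, counted from the separated molecules, by 4.0 kcal/mol. With the second model of that solvent, going from the gas phase to the SMD (solvation model based on density) continuum model of acetonitrile at B3LYP-D3(BJ)/def2-SVP, in electronic energy, raises the barrier, counted from the separated molecules, by 3.0 kcal/mol. The third treatment concerns another solvent: going from the gas phase to a conductor-like polarizable continuum model of toluene at B3LYP-D3(BJ)/def2-SVP, in electronic energy, raises the barrier, counted from the separated molecules, by 2.3 kcal/mol.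

The path ends at the five-membered ring. The step has a reaction energy of -53.3 kcal/mol in electronic energy between the minima at the two ends of the path at B3LYP-D3(BJ)/def2-SVP in the gas phase. It also has a reaction energy of -55.1 kcal/mol in electronic energy between the minima at the two ends of the path at ωB97M-V/def2-TZVP//B3LYP-D3(BJ)/def2-SVP in the gas phase.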